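Which groups sit at the reacting atoms? In `C[C:9]([N:2]=[C:7]=O)=[C:4](C)C>>C[C:9]1=[N:2][C:7](=O)[C:4]1(C)C`, C4 carries two methyl groups and C9 carries one, and C9 also holds the nitrogen N2 of an isocyanate group, whose central carbon is C7.

This step is classed by the bonds that change in it: a carbon-carbon bond forms, a carbon-nitrogen single bond becomes a double bond, a carbon-carbon double bond becomes a single bond and a carbon-nitrogen double bond becomes a single bond; the other members are steps that start from one molecule, taken from a public data set and computed anew, that share this pattern. In the steps of one class the same bonds change and the same ones share an atom; the members have at most 10 non-hydrogen atoms.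

What kind of molecule is the reactant? It is an open-chain alkene with the isocyanate group on one of its two alkene carbons. The double bond C9-C4 stands next to the double bond N2-C7, with the single bond C9-N2 between them, and C7 also carries a double bond to oxygen.

Which bonds change? C4 and C7 are the two ends of this chain of four atoms, and the reactant has no bond between them. C4-C7 forms as a new bond. C9-C4 drops to a single bond, C9-N2 rises to a double bond, and N2-C7 drops to a single bond.

What is new in the product? A four-membered ring now holds C4, C7, N2 and C9. C4 bears its two methyl groups and stands between C7 and C9, C7 is a ring carbonyl carbon, C9 bears its methyl group, and N2 carries no group beyond the ring.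

Both barriers are electronic energies in the gas phase, counted from the minimum at the reactant end of the path, on geometries from B3LYP-D3(BJ)/def2-SVP.

The barrier of this step: 44.0 kcal/mol at M06-2X/def2-TZVP; 40.7 kcal/mol at ωB97M-V/def2-TZVP; the move, -3.3 kcal/mol. That move has a median of -2.1 kcal/mol in its class (289 steps computed alike) and runs from -2.8 kcal/mol to -1.5 kcal/mol in eight of ten: this step lies under the lower end of that span. With the median of the class added, the barrier at M06-2X/def2-TZVP met the one at ωB97M-V/def2-TZVP within 0.7 kcal/mol in eight of ten or more of the counted steps; the same sum and allowance serve for a next step computed alike. This step's own barriers, 44.0 kcal/mol at M06-2X/def2-TZVP and 40.7 kcal/mol at ωB97M-V/def2-TZVP, differ by 3.3 kcal/mol; the class's median added gives a sum of 41.9 kcal/mol, 1.2 kcal/mol away: outside the allowance. This step is one of the 289 steps counted.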